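The two partners are the imine `C=N` and the acid partner `C=C(C=O)C(=O)O`, written with labels as `[NH:4]=[CH2:1].C=[C:2](C(=O)O)[CH:9]=O>>C=[C:2](C(=O)O)[CH2:1][NH:4][CH:9]=O`. In the imine, the nitrogen N4 carries one hydrogen and is doubly bonded to the methylene carbon C1. In the acid partner, C2 bears three groups: a terminal methylene group through a double bond, a carboxylic acid group and the formyl group whose carbon is C9. The product `C=[C:2]([CH2:1][NH:4][CH:9]=O)C(=O)O` keeps the terminal methylene group and the acid group on C2. Between C2 and the formyl carbon, however, the two atoms of the imine now stand. The bonds C1-C2 and N4-C9 form. The bond C2-C9 breaks. The bond C1-N4 drops to a single bond. The reacting atoms C1, C2, C9 and N4 form a ring of four atoms at the transition state.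

From the structures one would expect the lone pair on N4 to reach for C9 as the opening motion. The forecaster reasoned that C9 should be the most electrophilic site of the acid partner. It reasoned that C2-C9 would lengthen only once the nitrogen attack had gone some way, and that the electron density pushed onto C2 would spread over the neighbouring methylene and acid groups, though it was mistaken about the methylene group, since an electron pair left on C2 is orthogonal to the alkene π bond and cannot delocalise into it. The forecaster pictured C2 closing onto C1 at the end, so that the path should run in two distinguishable stages through one transition state. The forecaster thought that bond formation at C9 would be advanced and the cleavage only partway at the top, so that the transition state should be central. The forecaster argued that a four-centre arrangement would be awkward and that charge separation would find poor support without a medium, so the barrier should be high.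

Two conventions are needed on the way along the path: bond orders are Wiberg bond orders in the IAO basis, and unless something else is named, an energy here is an electronic energy at B3LYP-D3(BJ)/def2-SVP in the gas phase, and a barrier is counted from the complex of the two partners. Near the reactant end the thing to look at is the distance between N4 and the formyl carbon, set beside the bond that still ties C9 to C2: at 3% of the stretch of the path in which the bonds change the electronic energy at B3LYP-D3(BJ)/def2-SVP in the gas phase is 18.9 kcal/mol above the complex of the two partners, with C1-C2 at 2.58 Å (bond order 0.02), N4-C9 at 2.16 Å (0.14), C2-C9 at 1.55 Å (0.94). The next question is where the top of the path stands. In the calculation, the transition state lies at 47% of the stretch of the path in which the bonds change. On its position, the blind forecast that the transition state would be central holds: judged by how far the bond changes have come, the transition state is central. The climb to that point is a barrier in electronic energy above the complex of the two partners at B3LYP-D3(BJ)/def2-SVP in the gas phase that comes to 56.9 kcal/mol, and single-point energies on the same geometries yield a barrier in electronic energy above the complex of the two partners at ωB97M-V/def2-TZVP//B3LYP-D3(BJ)/def2-SVP in the gas phase that comes to 59.3 kcal/mol. As to the height, the blind forecast of 40.0 kcal/mol for the barrier in electronic energy above the complex of the two partners at B3LYP-D3(BJ)/def2-SVP in the gas phase was 16.9 kcal/mol too low. The ring at the top has two new contacts, and at the transition state, N4-C9 is further along than C1-C2. Concerning the sequence of attack and cleavage: the blind forecast that N4-C9 would change before C2-C9 along the path stays open: the calculation does not settle it. The forecast that the path would run in two stages does not hold: along the path the bonds change in one stage. What remains is the product end, where the formyl group sits on nitrogen and C1 on C2: at 99% of the stretch of the path in which the bonds change the electronic energy at B3LYP-D3(BJ)/def2-SVP in the gas phase is 10.2 kcal/mol below the complex of the two partners, with C1-C2 at 1.56 Å (bond order 0.98), N4-C9 at 1.41 Å (1.07), C2-C9 at 2.45 Å (0.01).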